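The forecaster saw the structures, the bonds that change, the level, the medium and what was asked. It saw no number of the calculation. The reaction in question is `C(C1C[N:9]([C@H](CCC(c2ccccc2)c2ccccc2)CC=1)CCC[CH2:1][Br:5])(=O)O>>C1[N+:9]2(CC(C(O)=O)=CC[C@H]2CCC(c2ccccc2)c2ccccc2)[CH2:1]CC1.[Br-:5]`. What happens here is a displacement of bromide by an amine of the same chain, which closes a ring. N9 carries a chain of four carbons that ends in C1, and C1 bears Br5. N9-C1 forms and C1-Br5 breaks. The product holds a new five-membered ring.

The forecaster reasoned that the nitrogen would attack C1 from the back and expel bromide. It argued that the charges separating in the gas phase would get no outside help, and that this would be the main source of the barrier. The forecaster expected a late transition state with much of the charge developed. An unhindered primary carbon and a good leaving group should help the step. The forecaster thought that the allylic side of the nitrogen would lower its basicity slightly, and that the nearby acid group would pull electron density weakly. The four-carbon tether was thought to make collinear attack difficult but possible. Bending at C1 should carry some cost. The forecaster argued that the closure would lose little translational entropy and freeze only a few rotors. The positive centre might also give the departing bromide some stabilisation. From these points the forecaster judged a free energy barrier below that of a comparable intermolecular case in the gas phase. The forecaster expected C1-Br5 to be strongly stretched at the transition state. The forming N9-C1 bond should be well advanced there, though longer than in the product.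

OrbMol v2 (a neural network potential) provided the coordinates and energies. The measure is gas-phase free energy (low modes treated after Grimme, 1 atm and 298 K), from the reactant-side minimum. This step carries a barrier of 25.0 kcal/mol. The blind guess of 22.0 kcal/mol for the barrier lay 3.0 kcal/mol too low. Between the two sides of the step lies a -0.6 kcal/mol reaction energy, between the two end minima, with the products together as an ion pair. The barrier rests on a single starting conformer.

Now the two changing bonds. The bond orders are Wiberg values, from GFN2-xTB. The calculation finds N9-C1 with a bond order of 0.35 at the transition state, beside C1-Br5 with a bond order of 0.54. For the carbon-bromine bond, the reactant has C1-Br5 at 1.95 Å at the reactant end. The saddle point shows C1-Br5 at 2.51 Å at the transition state. The guess of 2.58 Å for C1-Br5 proved 0.07 Å too long. For the carbon-nitrogen bond, the product has an N9-C1 separation of 1.51 Å in the path's last minimum. The saddle point shows N9-C1 at 2.00 Å at the saddle. The guess of 2.07 Å for N9-C1 lay 0.07 Å too long. The potential imitates ωB97M-V/def2-TZVPD.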